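`O[CH:6]=[O:8].C[C:2](N)=[O:3]`

One group is changed and nothing else: the carbon C6 of the carbonyl partner carries a hydroxy group in `O=CO` and a methyl group in `CC=O`. The other partner, `CC(N)=O`, is the same in both reactions. Written out with labels, the hydroxy member reads `O[CH:6]=[O:8].C[C:2](N)=[O:3]>>C[C:2]1(N)[O:8][CH:6](O)[O:3]1` and the methyl member reads `C[CH:6]=[O:8].C[C:2](N)=[O:3]>>C[C@@H:6]1[O:8][C@@:2](C)(N)[O:3]1`. The varied group sits directly on a reacting atom. C6 is the carbon at which O3-C6 forms, and its own oxygen, O8, is the atom at which C2-O8 forms. The two double bonds, C2-O3 and C6-O8, each drop to a single bond, and the four reacting atoms close a ring of four.

What has to be known before anything is claimed? How high is each barrier, and from where is it counted? On the convention, barriers are counted from the complex of the two partners; unless something else is named they are given in electronic energy, in the gas phase, at ωB97M-V/def2-TZVP//B3LYP-D3(BJ)/def2-SVP. With that fixed, the calculation gives the effect of the exchange: going from the methyl member to the hydroxy member raises the barrier in electronic energy above the complex of the two partners at ωB97M-V/def2-TZVP//B3LYP-D3(BJ)/def2-SVP in the gas phase by 3.9 kcal/mol, from 41.5 kcal/mol to 45.4 kcal/mol.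

What do the two transition states look like? The group stands on C6. The bond to ask about next is O3-C6. A word on terms is needed here: by bond order is meant the Wiberg bond order in the IAO basis, at B3LYP-D3(BJ)/def2-SVP. According to the calculation, the two members are about the same in the O3-C6 distance and the share of its change in bond order that O3-C6 has made, all at the transition state.

That leaves the other new bond, at the oxygen one atom away from the changed group. How long is C2-O8 in each member? The calculation finds that C2-O8 at the transition state of the methyl member, 2.03 Å, is longer than that bond at the transition state of the hydroxy member, 1.95 Å. How much of its bond order has it built up? Here the share of its change in bond order that C2-O8 has made at the transition state of the hydroxy member, 34%, is larger than that at the transition state of the methyl member, 26%.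

How do the two new bonds stand to each other inside one member? In the methyl member, the calculation finds that C2-O8 at the transition state of the methyl member, 2.03 Å, is longer than O3-C6, 1.65 Å, and O3-C6 is further along than C2-O8 at the transition state of the methyl member. In the hydroxy member, the lengths alone are given: C2-O8 at the transition state of the hydroxy member, 1.95 Å, is longer than O3-C6, 1.66 Å.

Where along the path does the saddle point lie? By the calculation, the transition state is central in both members. And where does the step end? The calculation finds that the reaction energy in electronic energy between the minima at the two ends of the path at ωB97M-V/def2-TZVP//B3LYP-D3(BJ)/def2-SVP in the gas phase for the hydroxy member, 25.3 kcal/mol, is higher than that for the methyl member, 16.4 kcal/mol.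

One question is left. Which C2-O8 distance at the transition state goes with the lower barrier in this pair? In this pair the lower barrier in electronic energy above the complex of the two partners at ωB97M-V/def2-TZVP//B3LYP-D3(BJ)/def2-SVP in the gas phase goes with the longer C2-O8 distance at the transition state.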